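`C[CH2:3][C:2](=O)O.N/[CH:8]=[CH:1]\O`

Notes for later. Start at the reacting atoms. In propanoic acid the methylene carbon C3 carries a methyl group and is bonded to the carboxyl carbon C2, which holds a carbonyl oxygen and a hydroxyl group. The other molecule is an alkene with one hydrogen on each alkene carbon: C8 carries an amino group, C1 carries a hydroxyl group, and C1-C8 is the double bond. The reaction as drawn: `C[CH2:3][C:2](=O)O.N/[CH:8]=[CH:1]\O>>C[CH2:3][CH:8](N)[CH:1](O)[C:2](=O)O`. A class here gathers steps in which the same bonds change; in this step two carbon-carbon bonds form, a carbon-carbon bond breaks and a carbon-carbon double bond becomes a single bond; its fellow members are steps that start from two molecules, from a public data set, recomputed here. In the steps of one class the same bonds change and the same ones share an atom; the members have at most 10 non-hydrogen atoms. C3-C2 breaks, which parts the ethyl fragment of the acid from its carboxyl group. C3-C8 forms, on the carbon that carries the amino group. C2-C1 forms, on the carbon that carries the hydroxyl group. C1-C8 drops to a single bond. At the saddle point the reacting atoms C3, C2, C1 and C8 make up a ring of four atoms. The product is one open chain of five carbons, with C8 and C1 between the ethyl group and the carboxyl group. C8 now bears the ethyl group, and C1 now bears the carboxyl group. The two barriers told here count from the separated molecules; in this class two molecules meet at the saddle point; all at B3LYP-D3(BJ)/def2-SVP in the gas phase, the geometries and harmonic frequencies too. Zero-point energy is what a molecule's vibrations keep at absolute zero; a barrier takes in its change from starting point to saddle point. In electronic energy the barrier is 51.7 kcal/mol, with zero-point energy 52.0 kcal/mol: this step's correction comes to +0.3 kcal/mol. In the 186 steps counted for this class the median correction is +0.9 kcal/mol, four in five from +0.1 kcal/mol to +1.5 kcal/mol; this step's correction lies inside that range. An estimate for a further step of the class: its electronic barrier and 0.9 kcal/mol on top, give or take 0.8 kcal/mol; at least four counted steps in five bear that out. The rule's answer for this step is 52.6 kcal/mol, the calculated barrier 52.0 kcal/mol; they part by 0.6 kcal/mol: inside the margin.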